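To the forecaster, `[H]/N=[CH:9]\[CH:2]=C.[H]/N=[C:6](\C)[NH2:7]>>[H]/N=[C:6](\C)[CH:2]=C.[H]/N=[CH:9]\[NH2:7]` looked like a trade of two single bonds through four centres.

Which atoms take part? Two molecules stand on each side of the arrow. Partner A is `[H]/N=[CH:9]\[CH:2]=C`, which bears C2 and C9, and partner B is `[H]/N=[C:6](\C)[NH2:7]`, which bears C6 and N7. C9 is the imine carbon of partner A and C2 the inner carbon of its vinyl group. C6 carries a methyl group, an imine nitrogen and the amino nitrogen N7. C6-C2 and N7-C9 form; C9-C2 and C6-N7 break. The reacting atoms make up a ring of four atoms at the transition state.

How high should that climb be? The forecaster argued that thermal exchanges of two single bonds through a four-membered ring were electronically disfavoured. It reasoned that no lone pair or pi system would relieve the cyclic array, a mistaken premise, since the lone pair on N7 and the imine pi bonds can take part. The forecaster expected a barrier in the range of a neutral metathesis and not of a pericyclic addition.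

Where should the transition state sit along the way? The forecaster thought that the vinyl group on C2 and the imine on C9 would offer no strong driving force. It reasoned that the bonds lost and the bonds gained would be equivalent pairs, one conjugated carbon-carbon bond and one amidine carbon-nitrogen bond on each side. The forecaster concluded that the transition state should sit midway. The forecaster pictured C6-C2 still long and C6-N7 stretched but not yet severed.

What do the bonds of the ring measure? The optimised structure has C6-C2 measuring 2.26 Å at the transition state, with C6-C2 measuring 1.49 Å at the product end of the path. The blind forecast of 2.15 Å for C6-C2 at the transition state came out 0.11 Å too short, which counts as a hit.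

For the breaking carbon-nitrogen bond, the computed structure shows C6-N7 measuring 1.50 Å, with C6-N7 measuring 1.38 Å at the reactant end of the path. The blind forecast of 1.95 Å for C6-N7 at the transition state came out 0.45 Å too long.

The remaining two bonds belong to the same ring. Here the calculation has N7-C9 measuring 1.51 Å, with N7-C9 measuring 1.37 Å at the product end of the path. Its neighbour stands at C9-C2 measuring 2.15 Å at the transition state, with C9-C2 measuring 1.48 Å at the reactant end of the path.

What does it cost to reach this ring? Unless something else is named, an energy here is an electronic energy at ωB97M-V/def2-TZVP on geometries from B3LYP-D3(BJ)/def2-SVP in the gas phase, and a barrier is counted from the separated molecules. The energy of the ring splits into a bending part for each partner and a contact between them. The 93.0 kcal/mol of electronic energy to distort partner A, the 19.4 kcal/mol of electronic energy to distort partner B and the electronic interaction energy of -27.7 kcal/mol between them add up to the barrier of 84.7 kcal/mol in electronic energy above the separated molecules at B3LYP-D3(BJ)/def2-SVP in the gas phase. A further value stands beside it: a barrier in electronic energy above the separated molecules at ωB97M-V/def2-TZVP//B3LYP-D3(BJ)/def2-SVP in the gas phase that comes to 90.3 kcal/mol. The blind forecast of 72.0 kcal/mol for the barrier in electronic energy above the separated molecules at ωB97M-V/def2-TZVP//B3LYP-D3(BJ)/def2-SVP in the gas phase came out 18.3 kcal/mol too low.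

Which pair of frontier orbitals stands closer in energy? Partner A offers the HOMO of partner A at -7.2 eV at B3LYP-D3(BJ)/def2-SVP and the LUMO of partner A at -1.6 eV at B3LYP-D3(BJ)/def2-SVP. Partner B offers the HOMO of partner B at -6.3 eV at B3LYP-D3(BJ)/def2-SVP and the LUMO of partner B at 0.9 eV at B3LYP-D3(BJ)/def2-SVP. The gap from the HOMO of partner A to the LUMO of partner B at B3LYP-D3(BJ)/def2-SVP, 8.2 eV, is larger than the gap from the HOMO of partner B to the LUMO of partner A at B3LYP-D3(BJ)/def2-SVP, 4.7 eV.

Which way does charge run across the ring? By bond order is meant the Wiberg bond order in the IAO basis, by charge the IAO charge, at B3LYP-D3(BJ)/def2-SVP. Partner A has taken up 0.34 e of charge at the transition state, and partner B has given up 0.34 e of charge at the transition state. Atom by atom, the path shows C2 with a charge of -0.18 e at the reactant end of the path and then C2 with a charge of -0.36 e at the transition state. For the nitrogen, it shows N7 with a charge of -0.49 e at the reactant end of the path and then N7 with a charge of -0.22 e at the transition state.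

How far have the four bonds come at the saddle point? The forming pair has a bond order of 0.26 for C6-C2 and a bond order of 0.84 for N7-C9. The breaking pair has a bond order of 0.33 for C9-C2 and a bond order of 0.86 for C6-N7. C6-C2 has made 25% of its change in bond order, and N7-C9 has made 70% of its change in bond order. C9-C2 has made 69% of its change in bond order, and C6-N7 has made 27% of its change in bond order. The four forming and breaking bonds have made 48% of their change in bond order on average. The blind forecast that the transition state would be central holds: the transition state is central.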